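The reactant as drawn, `C[SiH:3](C)[C@H:7]1[CH:5]=[CH:8][CH:6]=[C:4]1C1CCC1`, carries a dimethylsilyl group on C7 and a cyclobutyl group on C4, and C4 is a ring neighbour of C7. C7 also bears one hydrogen, and its other ring neighbour is C5. Going round the ring from C7, the atoms are C5, C8, C6 and C4, then back to C7: five carbons in one ring. The double bonds as drawn are C5-C8 and C6-C4, and C8-C6 between them is single, so this is a cyclopentadiene with C7 as its one saturated ring carbon. C5, C8 and C6 each bear a hydrogen. Si3 bears two methyl groups and one hydrogen, and the methyl groups and that hydrogen stay on it on both sides of the arrow.

The product as drawn is `C[SiH:3](C)[C@@H:5]1[CH:7]=[C:4](C2CCC2)[CH:6]=[CH:8]1`. Now Si3 stands on C5, and C7 is a ring carbon with one hydrogen and a double bond. Reading across the two drawings, Si3-C5 forms and Si3-C7 breaks. So one silicon group passes from a ring carbon to its neighbour, and no hydrogen changes its carbon. The ring stays five-membered, and the double bonds have to rearrange around it. C7-C4 rises to a double bond and C8-C6 rises to a double bond. C5-C8 drops to a single bond and C6-C4 drops to a single bond. The cyclobutyl group stays on C4. In the product C7 lies between C4 and C5, so the carbon with the cyclobutyl group and the carbon with silicon are not ring neighbours.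

What does this passage of silicon cost?

No structure was relaxed in a solvent: each number there rests on single points at the gas-phase geometries and is set against the gas phase; energies are electronic, at B3LYP-D3(BJ)/def2-SVP, the barrier counted from the minimum at the reactant end of the path; 0.5 kcal/mol or less counts as about the same. The calculation finds a barrier of 14.2 kcal/mol in the gas phase for the passage of Si3 from C7 to C5. With the conductor-like model, acetonitrile lowers the barrier by 0.3 kcal/mol; toluene lowers it by 0.1 kcal/mol: both count as about the same as in the gas phase. With SMD, acetonitrile lowers the barrier by 0.4 kcal/mol; toluene lowers it by 0.1 kcal/mol: both count as about the same as in the gas phase. Which of the two continuum models is used, the conductor-like one or SMD, moves the barrier by no more than 0.5 kcal/mol for either solvent. Charges are IAO charges. The labelled atoms are Si3, the silicon of the dimethylsilyl group, and the ring carbons C4 to C8: at them Si3-C5 forms, Si3-C7 breaks, C7-C4 and C8-C6 rise to double bonds, and C5-C8 and C6-C4 drop to single bonds. The labelled atoms bear about as much charge, whatever its sign, at the transition state as at the reactant end of the path. Of every 100 steps computed alike whose labelled atoms bear about as much charge, signs aside, at the transition state, acetonitrile in the conductor-like model lowers the barrier in 46, leaves it about the same in 36 and raises it in 18: this step is one of the 36 with about the same barrier; in SMD acetonitrile leaves this step's barrier about the same.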